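`COC(=O)c1ccc2c(c1)[n+]([O-])c([C:9](C)=[O:1])c(C)[n+]2[O-].[FeH2:8]<-1<-2(<-[NH:6](CC[P:7]2(C(C)C)C(C)C)CC[P:2]1(C(C)C)C(C)C)<-[C-]#[O+]`

The organic partner is a quinoxaline dioxide, its ketone carbon C9 bonded to the ring that carries both oxide groups, and the metal partner is an iron dihydride: `COC(=O)c1ccc2c(c1)[n+]([O-])c([C:9](C)=[O:1])c(C)[n+]2[O-].[FeH2:8]<-1<-2(<-[NH:6](CC[P:7]2(C(C)C)C(C)C)CC[P:2]1(C(C)C)C(C)C)<-[C-]#[O+]>>COC(=O)c1ccc2c(c1)[n+]([O-])c([C@@H:9](C)[O-:1])c(C)[n+]2[O-].[FeH+:8]<-1<-2(<-[C-]#[O+])<-[P:7](CC[NH:6]1CC[P:2]2(C(C)C)C(C)C)(C(C)C)C(C)C`. A methyl group sits on the ring carbon beside the acetyl group, and a methyl ester sits on the benzene ring. The step is the shift of a hydride from a pincer complex of iron to a carbonyl group, as far as the ion pair. At the start the two molecules form a single complex. Both geometries and energies were taken from a neural network potential, OrbMol v2. Arrows in the drawing mark ligands that give both electrons of the bond. What sits on the metal? The ligands on Fe8 at the start include carbon monoxide and an amine pincer with two diisopropylphosphino arms, and the hydrides H8a and H8b complete the set, with H6 on N6. By the drawing, C9-H8b forms while Fe8-H8b breaks.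

The forecaster had the drawing, the kind of step, the method and a note on the starting form, and no number. The forecaster took the iron for an electron-rich, low-spin centre, with two strongly donating phosphine arms and an amine around its two hydrides, and judged that if H8b lay opposite H8a, each hydride weakened the other's hold and left H8b very hydridic. The forecaster found the acceptor unusually electrophilic, with the ketone at C9 on a ring drained by the two oxide groups and a remote ester, and counted the crowding from the adjacent methyl and the isopropyl groups as a minor cost. The forecaster pictured H6 holding O1 from the start and tightening that contact as charge built, and therefore looked for a low barrier, paid mainly in stretching the hydride away from iron and pyramidalising C9. Charge separation in the gas phase seemed costly to the forecaster, yet the charges stayed in contact and the alkoxide drew support from the electron-poor ring and from H6, so the step was placed slightly uphill. The assumption of a strong driving force, though inconsistent with that uphill guess, pointed the forecaster to a fairly early saddle point, with the new bond from C9 to H8b still long and the bond from Fe8 to H8b only a little stretched.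

Now turn to the calculation. All three points were computed with paired spins, as a singlet. OrbMol v2 aims to copy ωB97M-V/def2-TZVPD; a small network trained at this level on similar steps corrected its electronic energies. Zero-point energy is left out of the electronic energies, while a hydrogen moves in this step. Gas-phase electronic energy is meant, counted from the starting minimum. What does the climb cost? The step passes over an 8.2 kcal/mol barrier. The start is one located arrangement of the partners, in one conformer, which need not be the lowest. Counted from the start, the final form is 4.3 kcal/mol lower. The final form faces an activation barrier of 12.5 kcal/mol for the way back. The guess of 8.0 kcal/mol for the barrier lay 0.2 kcal/mol too low. For the end minus the start the guess came to 2.0 kcal/mol, 6.3 kcal/mol too high.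

What does the saddle point look like? At the saddle point C9-H8b reads 1.74 Å, and Fe8-H8b comes to 1.66 Å in the transition state. The forecast of 1.68 Å for C9-H8b in the transition structure proved 0.06 Å too short. The forecast of 1.64 Å for Fe8-H8b at the transition state proved 0.02 Å too short. What about the amine proton? At the transition state O1···H6 is 1.98 Å, and N6-H6 reads 1.02 Å at the transition state. O1-C9 is 1.24 Å at the saddle point. At the saddle point Fe8-N6 measures 2.06 Å, and at the saddle point Fe8-P7 reads 2.19 Å. Fe8-P2 is 2.22 Å at the saddle point, and at the transition state Fe8-H8a stands at 1.55 Å.

And the final form? The drawing omits it, but at the end H8b is still held by Fe8 as well. At the end H6 is still on N6 and holds O1, and the two ions lie together as a pair. No bond lengths are given for the start and the end, as too few were checked.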